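A: The step is `C(Cc1cc(F)ccc1)Sc1cccc2[C@H](NC[C:3]#[CH:2])CCc21.c1cc(ccc1C[N:1]=[N+:6]=[N-:5])F>>[cH:2]1[n:5][n:6][n:1](Cc2ccc(F)cc2)[c:3]1CN[C@@H]1CCc2c1cccc2SCCc1cccc(c1)F`. The forecaster thought that this alkyne should be unactivated.

B: Nothing on the substrate to change that?

A: The forecaster reasoned that the propargylic amine should offer only a mild inductive pull. The forecaster judged the sulfide and the fluorinated rings too remote to act electronically. The forecaster was shown the drawings, the changing bonds, the method and the questions, but no number.

B: Give the class of the step.

A: The reaction is a cycloaddition of an azide to a terminal alkyne that gives the 1,5-triazole.

B: How high should the barrier be, then?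

A: The forecaster expected it to be close to that of simple alkyl azides with simple terminal alkynes. The forecaster reasoned that the cost should lie in bending the azide and the alkyne before much bonding would repay it.

B: Anything on top of that?

A: The forecaster thought that contact between the rings should be partly lost at the tightly organised transition state, which would raise the barrier slightly. The forecaster argued that the benzyl group beside the aminomethyl arm should add a small penalty too.

B: And the two new bonds?

A: The forecaster reasoned that unhindered N5 should approach unhindered C2, so C2-N5 should be the shorter bond. The forecaster expected the benzyl group and the propargylic arm to hold C3-N1 back, since that bond would join two substituted centres.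

B: Now the calculation. What stands behind its numbers?

A: The energies and structures were produced by OrbMol v2 (a neural network potential). The potential imitates ωB97M-V/def2-TZVPD. Energies and geometries both include a correction from a small network taught on similar steps at the potential's target DFT level. Counting starts at the complex of the two partners, with gas-phase electronic energy.

B: How high is the climb?

A: The computation gives a barrier that comes to 21.8 kcal/mol. The blind guess of 23.0 kcal/mol for the barrier lay 1.2 kcal/mol too high. One conformer and arrangement of the partners was followed, and a lower one may exist.

B: And the step as a whole?

A: It comes to a -72.9 kcal/mol reaction energy, from one end of the path to the other.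

B: What do the bonds look like at the transition state?

A: GFN2-xTB supplied the Wiberg bond orders and the charges. The two new bonds appear there as C2-N5 with a bond order of 0.29 at the transition state and C3-N1 with a bond order of 0.24.

B: In the reactants C2-C3 is drawn as a triple bond, and N1-N6 and N6-N5 as double bonds. What of those three?

A: The same structure has C2-C3 with a bond order of 2.58 in the transition structure, N1-N6 with a bond order of 1.47 and N6-N5 with a bond order of 2.06.

B: Give me the product's distances for scale.

A: The product has C2-N5 at 1.36 Å in the path's last minimum and C3-N1 measuring 1.35 Å at the path's product end.

B: Now the saddle point, with C2-N5.

A: The optimised structure shows a C2-N5 length of 2.12 Å at the saddle. The guess of 2.08 Å for C2-N5 turned out 0.04 Å too short.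

B: And C3-N1?

A: In that structure we find C3-N1 measuring 2.15 Å in the transition structure. The forecast of 2.30 Å for C3-N1 came out 0.15 Å too long.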